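In `O=[C:9]=[CH:4]Cl.C1C[CH:2]=[CH:6]O1>>O=[C:9]1[C@H:4](Cl)[C@H:2]2CCO[C@@H:6]12`, two bonds have to be made, C4-C2 and C9-C6, and the double bonds C4-C9 and C6-C2 have to give way to single bonds. The step drawn here, read from left to right, is a [2+2] cycloaddition of a ketene with an alkene to a cyclobutanone. The ketene is chloroketene, `O=[C:9]=[CH:4]Cl`. Its C9 is bonded to two atoms, the oxygen and C4, with a double bond to each, and carries no hydrogen. Its C4 carries one chlorine and one hydrogen, and these are the ketene's only substituents. The alkene is dihydrofuran, `[CH:2]1=[CH:6]OCC1`, a five-membered ring of one oxygen and four carbons, with the double bond C6-C2 inside the ring. C6 is bonded directly to the ring oxygen and carries one hydrogen. C2 is bonded to a ring methylene group and also carries one hydrogen. A second methylene group links the first to the ring oxygen. The two alkene carbons therefore differ in their neighbours, and the pairing as drawn is specific: C9, the carbon bearing oxygen in the ketene, joins C6, the carbon bearing oxygen in the ring, and the chlorine-bearing C4 joins C2. Nothing leaves either molecule, so the product holds every atom of the two reactants. New in the product, `O=[C:9]1[C@H:4](Cl)[C@H:2]2CCO[C@@H:6]12`, is a four-membered ring of C9, C4, C2 and C6, fused to the five-membered ring through the shared atoms C2 and C6. C9 is now a ring ketone carbon, C4 keeps its chlorine and hydrogen, and the drawing fixes the configuration at C4, C2 and C6. On geometries from B3LYP-D3(BJ)/def2-SVP throughout: electronic energies in the gas phase, with barriers from the separated molecules. 22.5 kcal/mol at B3LYP/def2-SVP, 16.4 kcal/mol at B3LYP-D3(BJ)/def2-SVP: this step's barrier moves by -6.1 kcal/mol between the two. For that change the class's median is -6.1 kcal/mol over 87 steps computed alike; eight of ten lie between -7.0 kcal/mol and -5.3 kcal/mol; this step lies inside that span. In eight of ten or more of these steps the class's median, added to the barrier at B3LYP/def2-SVP, gave the barrier at B3LYP-D3(BJ)/def2-SVP to within 0.9 kcal/mol: on a next step of the class computed alike allow for that much. On this step itself 22.5 kcal/mol with the median added gives 16.4 kcal/mol, 0.0 kcal/mol from the 16.4 kcal/mol at B3LYP-D3(BJ)/def2-SVP: within that allowance; with nothing added the two barriers lie 6.1 kcal/mol apart; this step is itself among the 87 steps counted.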